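The bonds to be made and broken, named by their atom labels, are read off the reaction as drawn: `c1ccc([C:8]#[N+:5][N-:1][C:9](C2CCC2)=[CH2:6])cc1>>c1ccc([C:8]2=[N:5][N:1]=[C:9](C3CCC3)[CH2:6]2)cc1`. The step drawn here, read from left to right, is a 1,5-electrocyclisation of an N-vinyl nitrile imine.

C8-C6 forms, and it is the one new connection on the product side. No connection is gone: every pair of atoms bonded in the reactant is still bonded in the product. The changes in the other drawn bonds are changes of multiplicity. C8-N5, a triple bond on the left, stands as a double bond on the right. C9-C6 drops to a single bond. N1-C9 rises to a double bond.

The reactant has no ring through the atoms that react: they form an open line of bonds running C8, N5, N1, C9, C6. It is drawn with a formal positive charge on N5 and a formal negative charge on N1. C8, at one end of that line, bears a phenyl ring and no hydrogen. C9 bears a cyclobutyl ring, and C6, at the other end, is a methylene end with two hydrogens.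

The product is a neutral molecule, drawn with no formal charges. Its new ring has five members: two adjacent nitrogen atoms and three carbon atoms. C6 is the ring's methylene, lying between C8 and C9. The phenyl ring and the cyclobutyl ring stand as substituents on the two carbon atoms that flank it, and neither ring nitrogen carries a hydrogen.

One set of geometries, optimised at B3LYP-D3(BJ)/def2-SVP, serves both levels; electronic energies in the gas phase are used throughout; by reaction energy is meant the difference between the reactant and the product, each at its lowest located minimum. For this step the calculation gives a reaction energy of -37.9 kcal/mol at B3LYP/def2-SVP and of -39.7 kcal/mol at B3LYP-D3(BJ)/def2-SVP, a shift of -1.8 kcal/mol. In this class, with 133 steps counted, the shift has a median of -1.5 kcal/mol, eight of ten from -2.1 kcal/mol to -0.7 kcal/mol; this step is among those counted and lies inside that span. On a further step of the class, its reaction energy at B3LYP/def2-SVP less 1.5 kcal/mol stands for the one at B3LYP-D3(BJ)/def2-SVP, usually to within 0.8 kcal/mol, that span's farthest reach from its median; that margin is on the change of level alone. On this step: -37.9 kcal/mol less 1.5 kcal/mol gives -39.4 kcal/mol; the calculation at B3LYP-D3(BJ)/def2-SVP has -39.7 kcal/mol, 0.3 kcal/mol away, inside the margin.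

How often such an estimate holds was counted on some computed cases of the class; for further cases it may hold less often.

With the geometries unchanged, a better level, ωB97M-V/def2-TZVP, gives this step a reaction energy of -51.2 kcal/mol.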